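`O=[S:3]1(=O)[CH2:5][CH:6]=[CH:9][C:1](C2CC2)=[CH:2][CH2:10]1`

Two methylene carbons, C5 and C10, are bonded to the sulfur S3, which also bears two oxygens, and their other neighbours are the alkene carbons C6 and C2. The reaction as drawn is `O=[S:3]1(=O)[CH2:5][CH:6]=[CH:9][C:1](C2CC2)=[CH:2][CH2:10]1>>O=[S:3]=O.C1CC1/[C:1](=[CH:9]/[CH:6]=[CH2:5])[CH:2]=[CH2:10]`. The step drawn here, read from left to right, is a cheletropic loss of sulfur dioxide from a 2,7-dihydrothiepine 1,1-dioxide to a hexa-1,3,5-triene whose middle double bond is cis along the chain. The reactant `O=[S:3]1(=O)[CH2:5][CH:6]=[CH:9][C:1](C2CC2)=[CH:2][CH2:10]1` is a seven-membered ring of S3, C5, C6, C9, C1, C2 and C10, with double bonds at C6-C9 and C1-C2. C6, C9 and C2 each carry one hydrogen, and C1 carries a cyclopropyl group. C10 lies two bonds from C1 and C5 lies three bonds from it, so the two methylene ends are not equivalent as drawn. C5-S3 breaks and C10-S3 breaks in the same step, and S3 with its two oxygens becomes `O=S=O`. C5-C6 rises to a double bond, C9-C1 rises to a double bond and C2-C10 rises to a double bond. C6-C9 drops to a single bond and C1-C2 drops to a single bond. The triene `[CH2:5]=[CH:6]/[CH:9]=[C:1](\[CH:2]=[CH2:10])C1CC1` has the carbon chain C5, C6, C9, C1, C2, C10, with C5 and C10 as its two ends. Every barrier is taken from the reactant at its lowest located minimum; the level is B3LYP-D3(BJ)/def2-SVP throughout, and the kind of energy is electronic; a solvent model enters by single points alone, on the geometries optimised in the gas phase. This step's barrier is 20.3 kcal/mol in the gas phase and 20.5 kcal/mol in a conductor-like polarizable continuum model of toluene, and the shift is +0.2 kcal/mol. In the class as counted, 137 steps, the shift of the barrier has +0.6 kcal/mol as its median and +0.1 kcal/mol to +0.8 kcal/mol as the span of eight in ten; this step is one of the counted; it lies within that span. As for a further step of this class, the class's rule gives that step's barrier in the conductor-like model of toluene as the one in the gas phase plus 0.6 kcal/mol; the margin that goes with the estimate is 0.5 kcal/mol, the span's greatest distance from the median; the margin speaks of the shift alone and leaves open whether the continuum model is right; the margin of this class is larger than half of its median shift (0.5 kcal/mol against 0.6 kcal/mol): in eight of ten counted steps the barrier shifts the same way, by +0.1 kcal/mol at one end and +0.8 kcal/mol at the other. On the present step 20.3 kcal/mol plus 0.6 kcal/mol comes out at 20.9 kcal/mol; computed in the conductor-like model of toluene, the barrier is 20.5 kcal/mol, a distance of 0.4 kcal/mol, inside the margin; the barrier in the gas phase, left as it is, lies 0.2 kcal/mol from the value computed in the conductor-like model of toluene: nearer than the rule's estimate. B3LYP-D3(BJ)/def2-SVP puts this step's gas-phase barrier too low: on the same geometries ωB97M-V/def2-TZVP gives 37.7 kcal/mol.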